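`COC(=O)CC[N+:2]([B-:9](F)(F)[CH2:1][CH:6]=[CH2:8])=[CH2:4]`

Notes to self, starting from the drawing. N2 carries three things: a chain of two methylene groups ending in a methyl ester, a double bond to the methylene carbon C4, and the boron B9. B9 carries two fluorines and an allyl group. In that allyl group, C1 is the methylene bound to boron, C6 is the middle carbon and C8 is the terminal methylene, with the double bond drawn between C6 and C8. Formal charges: plus on N2, minus on B9.

The step as drawn: `COC(=O)CC[N+:2]([B-:9](F)(F)[CH2:1][CH:6]=[CH2:8])=[CH2:4]>>COC(=O)CC[N:2]([B:9](F)F)[CH2:4][CH2:8][CH:6]=[CH2:1]`

The step drawn here, read from left to right, is a transfer of the allyl group from boron to the imine carbon within the adduct of an allylborane with an imine, over a ring of six, giving an aminoborane.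

Reading the right-hand side: N2 is joined to C4 by a single bond, C4 is joined to C8, the double bond now lies between C6 and C1, and B9 keeps its two fluorines and stays on N2. Neither N2 nor B9 has a formal charge there. So C8-C4 forms and C1-B9 breaks. C6-C1 rises to a double bond, C8-C6 drops to a single bond, and N2-C4 drops to a single bond. B9-N2 is drawn single on both sides. Walking round the atoms gives C4, N2, B9, C1, C6, C8, then back to C4 through the new bond. The ester chain carries no labels and is not among the bonds drawn as changing.

Now the path. Energies are given in electronic energy at B3LYP-D3(BJ)/def2-SVP in the gas phase and a barrier is counted from the minimum at the reactant end of the path, unless something else is named. Also, by bond order is meant the Wiberg bond order in the IAO basis.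

The two bonds to watch are C8-C4 and C1-B9. The point at 2% of the stretch of the path in which the bonds change has an electronic energy at B3LYP-D3(BJ)/def2-SVP in the gas phase of 3.9 kcal/mol above the minimum at the reactant end of the path, with 2.79 Å for C8-C4 (bond order 0.06), 1.68 Å for C1-B9 (0.81).

How high is the saddle point? The calculation finds a barrier that comes to 11.8 kcal/mol above the minimum at the reactant end of the path, in electronic energy at B3LYP-D3(BJ)/def2-SVP in the gas phase. Beside it stands a barrier that comes to 15.9 kcal/mol above the minimum at the reactant end of the path, in electronic energy at ωB97M-V/def2-TZVP//B3LYP-D3(BJ)/def2-SVP in the gas phase.

Where does the transition state lie? In the calculation, 47% of the stretch of the path in which the bonds change lies before the transition state.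

How far have C8-C4 and C1-B9 changed at the transition state? In the calculation, at the transition state the two forming and breaking bonds stand, on average, at 42% of their change in bond order; under 40% counts as early and over 60% as late, so it is central; the per cent of the stretch measures something else, the place on the way. The six reacting atoms lie there as a boat, roughly as in the boat form of cyclohexane, not as in its chair form. Worth keeping as well: the path runs in one stage.

Now C8-C4 and C1-B9 once more, on the other side of the saddle point. The point at 76% of the stretch of the path in which the bonds change has an electronic energy at B3LYP-D3(BJ)/def2-SVP in the gas phase of 3.4 kcal/mol below the minimum at the reactant end of the path, with 1.74 Å for C8-C4 (bond order 0.86), 2.27 Å for C1-B9 (0.16).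

The point at 76% of that stretch is not the path's end: its energy stands 19.9 kcal/mol above the minimum at the product end of the path. The whole step comes with a reaction energy of -23.3 kcal/mol between the minima at the two ends of the path, in electronic energy at B3LYP-D3(BJ)/def2-SVP in the gas phase.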